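`Cl[C:9]#[N+:5][O-:7].C[C:6]1=[CH:4]CCC1=O`

Let us draw the ring in which everything happens: five atoms, C9, N5 and O7 from one partner, C4 and C6 from the other. The three-atom partner is `Cl[C:9]#[N+:5][O-:7]`, a chain with chlorine on C9, a formal positive charge on N5 and a formal negative charge on O7. The two-carbon partner is `C[C:6]1=[CH:4]CCC1=O`, a five-membered ring ketone whose double bond runs from C6 to C4. C6 bears the methyl group and is attached to the carbonyl carbon; C4 bears a hydrogen and is attached to a methylene group.

Now the product, `C[C@:6]12C(=O)CC[C@H:4]1[O:7][N:5]=[C:9]2Cl`. Two new bonds are drawn there: C9-C6 forms and O7-C4 forms. Inside the partners, C9-N5 drops to a double bond and C6-C4 drops to a single bond. So C6 ends up as a carbon with four carbon neighbours, shared between two fused rings, and the chlorine stays on C9.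

We write our questions on the board. Where do the atoms stand, and what is the energy, near the start of the stretch in which the bonds change? Where on that stretch does the transition state lie, and how high is it? How do the two new bonds stand further on? And does the whole change come in one stage or in several?

Two conventions are needed as we start walking. For the bonding measures, charges are IAO charges and bond orders are Wiberg bond orders in the IAO basis. For the energies, the level is B3LYP-D3(BJ)/def2-SVP in the gas phase and the energies are given in electronic energy, unless something else is named; a barrier is counted from the complex of the two partners.

We begin at the reactant end and look at the two gaps that must close, from C9 across to C6 and from O7 across to C4. In the calculation, at 2% of the stretch of the path in which the bonds change the electronic energy at B3LYP-D3(BJ)/def2-SVP in the gas phase is 6.6 kcal/mol above the complex of the two partners, with C9-C6 at 2.62 Å (bond order 0.04), O7-C4 at 2.57 Å (0.06).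

Next we look for the top of the profile. On our stretch, the transition state comes at 31% of the stretch of the path in which the bonds change. As for its character, judged by how far the bond changes have come, the transition state is early. The height of this saddle point comes out as a barrier of 11.4 kcal/mol in electronic energy above the complex of the two partners at B3LYP-D3(BJ)/def2-SVP in the gas phase. On the same geometries, the second method gives a barrier of 14.7 kcal/mol in electronic energy above the complex of the two partners at ωB97M-V/def2-TZVP//B3LYP-D3(BJ)/def2-SVP in the gas phase.

Beyond the top we keep our eyes on the same two contacts, the carbon-carbon one and the oxygen-carbon one, and ask what lengths and bond orders they show at the middle of the stretch. Computed there, at 50% of the stretch of the path in which the bonds change the electronic energy at B3LYP-D3(BJ)/def2-SVP in the gas phase is 6.9 kcal/mol above the complex of the two partners, with C9-C6 at 2.05 Å (bond order 0.48), O7-C4 at 2.12 Å (0.42).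

Each new bond also has its own midpoint of change, and we note both on the board. For the carbon-carbon bond, C9-C6 is half changed at 50% of the stretch of the path in which the bonds change. For the oxygen-carbon bond, O7-C4 is half changed at 53% of that stretch.

That leaves the question of stages, and on this along the path the bonds change in one stage.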